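`C/[CH:3]=[CH:1]/[CH:7]=[CH:9]/Cl.Clc1ccc(C[CH:8]=[O:2])cc1`

What does "the barrier" of this step mean, and how many numbers can stand under that name?

The ring of six reacting atoms runs through C3, C1, C7, C9, O2 and C8 in the reaction `C/[CH:3]=[CH:1]/[CH:7]=[CH:9]/Cl.Clc1ccc(C[CH:8]=[O:2])cc1>>C[C@@H:3]1[CH:1]=[CH:7][C@H:9](Cl)[O:2][C@@H:8]1Cc1ccc(Cl)cc1`. As drawn, from left to right, this step is a hetero-Diels-Alder reaction of a diene with a heterodienophile. In that ring the C3-C8 bond and the C9-O2 bond form. The bond C8-O2 drops to a single bond, C3-C1 and C7-C9 each drop to a single bond, and C1-C7 rises to a double bond. The transition state is endo. How high is the saddle point above the two separated molecules? Which kind of energy does that height belong to? How far does it move with the level of theory, and how far with the medium?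

To answer, a convention is needed first: energies are given in electronic energy at ωB97M-V/def2-TZVP//B3LYP-D3(BJ)/def2-SVP in the gas phase and a barrier is counted from the separated molecules, unless something else is named. For this step the calculation finds a 22.1 kcal/mol barrier at ωB97M-V/def2-TZVP//B3LYP-D3(BJ)/def2-SVP in the gas phase, in electronic energy, above the separated molecules.

Now the kinds of energy, one at a time, starting from that bare electronic energy. Zero-point energy brings a 24.5 kcal/mol barrier at ωB97M-V/def2-TZVP//B3LYP-D3(BJ)/def2-SVP in the gas phase, in electronic energy with zero-point energy, above the separated molecules. The enthalpy of activation is the difference in enthalpy between the transition state and the separated reactants, with zero-point and thermal energy included. Next comes a 23.4 kcal/mol barrier at ωB97M-V/def2-TZVP//B3LYP-D3(BJ)/def2-SVP in the gas phase, in enthalpy, above the separated molecules. Free energy comes next, with a 39.1 kcal/mol barrier at ωB97M-V/def2-TZVP//B3LYP-D3(BJ)/def2-SVP in the gas phase, in free energy (harmonic, 1 atm), above the separated molecules. The treatment of the low modes brings a 39.7 kcal/mol barrier at ωB97M-V/def2-TZVP//B3LYP-D3(BJ)/def2-SVP in the gas phase, in free energy (low modes after Grimme, 1 atm), above the separated molecules. The standard state is the final choice, and it brings a 37.2 kcal/mol barrier at ωB97M-V/def2-TZVP//B3LYP-D3(BJ)/def2-SVP in the gas phase, in free energy (harmonic, 1 M), above the separated molecules beside a 37.8 kcal/mol barrier at ωB97M-V/def2-TZVP//B3LYP-D3(BJ)/def2-SVP in the gas phase, in free energy (low modes after Grimme, 1 M), above the separated molecules.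

The geometries now stay as they are, and the level of theory is exchanged: on the geometries optimised at B3LYP-D3(BJ)/def2-SVP, the saddle point's and those of the minima on both sides, the barrier in electronic energy above the separated molecules in the gas phase comes to 16.1 kcal/mol at B3LYP-D3(BJ)/def2-SVP, 15.9 kcal/mol at B3LYP-D3(BJ)/6-31G(d), 22.7 kcal/mol at M06-2X/def2-TZVP, 14.3 kcal/mol at PBE0-D3(BJ)/def2-SVP and 22.1 kcal/mol at ωB97M-V/def2-TZVP. In one pair of values, from B3LYP-D3(BJ)/def2-SVP to M06-2X/def2-TZVP//B3LYP-D3(BJ)/def2-SVP the barrier, counted from the separated molecules, rises by 6.6 kcal/mol; both barriers are in electronic energy in the gas phase. In a second pair, from B3LYP-D3(BJ)/def2-SVP to PBE0-D3(BJ)/def2-SVP//B3LYP-D3(BJ)/def2-SVP the barrier, counted from the separated molecules, falls by 1.8 kcal/mol; both barriers are in electronic energy in the gas phase. In a third pair, from B3LYP-D3(BJ)/def2-SVP to B3LYP-D3(BJ)/6-31G(d)//B3LYP-D3(BJ)/def2-SVP the barrier, counted from the separated molecules, moves by 0.2 kcal/mol: the two values count as about the same; both barriers are in electronic energy in the gas phase.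

The medium is the remaining setting, and continuum models of two solvents enter here. Two treatments of one solvent come first: at B3LYP-D3(BJ)/def2-SVP, in electronic energy, a conductor-like polarizable continuum model of toluene in place of the gas phase raises the barrier, counted from the separated molecules, by 1.5 kcal/mol, and at B3LYP-D3(BJ)/def2-SVP, in electronic energy, the SMD (solvation model based on density) continuum model of toluene in place of the gas phase raises the barrier, counted from the separated molecules, by 2.4 kcal/mol. The other solvent comes next: at B3LYP-D3(BJ)/def2-SVP, in electronic energy, a conductor-like polarizable continuum model of acetonitrile in place of the gas phase raises the barrier, counted from the separated molecules, by 2.7 kcal/mol, and at B3LYP-D3(BJ)/def2-SVP, in electronic energy, the SMD (solvation model based on density) continuum model of acetonitrile in place of the gas phase raises the barrier, counted from the separated molecules, by 3.2 kcal/mol.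

Where does the step lead? The product `C[C@@H:3]1[CH:1]=[CH:7][C@H:9](Cl)[O:2][C@@H:8]1Cc1ccc(Cl)cc1` carries the new bonds C3-C8 and C9-O2. The step has a reaction energy of -17.3 kcal/mol at ωB97M-V/def2-TZVP//B3LYP-D3(BJ)/def2-SVP in the gas phase, in electronic energy, between the minima at the two ends of the path. The same path shows a reaction energy of -15.5 kcal/mol at B3LYP-D3(BJ)/def2-SVP in the gas phase, in electronic energy, between the minima at the two ends of the path.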